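I start with what is drawn. One partner is `CC(=O)O`, the other is `O=C(O)O`. In the labelled form they are `C[C:1](O)=[O:2]` and `O=[C:7](O)[OH:9]`. C1 carries a methyl group, a hydroxyl group and the doubly bonded oxygen O2. C7 carries a doubly bonded oxygen and two hydroxyl groups, and O9 is the oxygen of one of them. The product is `C[C:1](O)([O:2][C:7](=O)O)[OH:9]`.

Now the bonds. C1-O9 forms. C7-O2 forms. C7-O9 breaks. C1-O2 drops to a single bond. The reacting atoms C1, O2, C7 and O9 make a ring of four atoms. The hydrogen on O9 stays on O9, so a whole hydroxyl group moves from one carbon to the other. C1 ends with four single bonds.

What would one expect from the structures alone? The forecaster reasoned that a cramped four-membered arrangement should be costly. It reasoned that the carbonyl pi bond of the first partner would have to be given up. The forecaster judged that the product should be less stable than the two acids, and it thought that nothing would push O9 off C7. From this it guessed a definite height for the barrier. On the sequence, the forecaster pictured O2 coming onto C7 and driving O9 away. It thought that O9 would swing onto C1 only once its old bond was largely gone. The forecaster argued that an unstable tetrahedral product should give a late transition state. It concluded that the uneven progress would make the path run in two stages through one saddle.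

I need conventions to walk the path. For the energies, barriers are counted from the complex of the two partners; unless something else is named they are given in electronic energy, in the gas phase, at B3LYP-D3(BJ)/def2-SVP. For the bonds, the charges are IAO charges and the bond orders are of Wiberg's kind, in the IAO basis.

I commit to one thing to watch: the three ring bonds around O9 and C7, side by side. I go to the top of the climb and look at them there: 36% into the stretch of the path in which the bonds change, the electronic energy at B3LYP-D3(BJ)/def2-SVP in the gas phase stands at 65.5 kcal/mol above the complex of the two partners; C1-O9 is 1.82 Å long (bond order 0.43), C7-O2 is 1.63 Å long (0.56), C7-O9 is 1.63 Å long (0.58). The top is where I wanted to be, and the transition state comes at 36% of the stretch of the path in which the bonds change. On its position: the blind forecast that the transition state would be late does not hold: judged by how far the bond changes have come, the transition state is central.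

How high is that? The calculation gives a barrier of 65.5 kcal/mol in electronic energy above the complex of the two partners at B3LYP-D3(BJ)/def2-SVP in the gas phase. With the second functional on the same geometry the calculation gives a barrier of 62.8 kcal/mol in electronic energy above the complex of the two partners at ωB97M-V/def2-TZVP//B3LYP-D3(BJ)/def2-SVP in the gas phase. On the height: the blind forecast of 42.0 kcal/mol for the barrier in electronic energy above the complex of the two partners at B3LYP-D3(BJ)/def2-SVP in the gas phase came out 23.5 kcal/mol too low.

Next question: does the old bond of O9 go while the new one waits? On the sequence: the blind forecast that C7-O9 would change before C1-O9 along the path does not hold: along the path C7-O9 and C1-O9 change together. For the two bonds at C7, C7-O2 and C7-O9 are about equally far along at the transition state. On the shape of the path: the blind forecast that the path would run in two stages does not hold: along the path the bonds change in one stage.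

Then I go to the product end. I look at where the hydroxyl group now sits and at what remains between C7 and O9: 100% into the stretch of the path in which the bonds change, the electronic energy at B3LYP-D3(BJ)/def2-SVP in the gas phase stands at 24.6 kcal/mol above the complex of the two partners; C1-O9 is 1.39 Å long (bond order 0.99), C7-O2 is 1.34 Å long (1.03), C7-O9 is 2.53 Å long (0.01).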